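The forecaster pictured a cyclic sulfone shedding sulfur dioxide in one concerted extrusion. The drawn ring is `O=[S:3]1(=O)[CH2:1][CH:9]=[CH:5][C@H:8]1OC(F)(F)F`. S3 carries its two oxygens and is bonded to C1 and C8, C9 and C5 share the ring double bond, and the trifluoromethoxy group stands on C8. The products are `O=[S:3]=O` and `[CH2:1]=[CH:9]/[CH:5]=[CH:8]/OC(F)(F)F`. C1-S3 and C8-S3 break, C1-C9 rises to a double bond, C5-C8 rises to a double bond, and C9-C5 drops to a single bond.

The forecaster thought the barrier would be the cost of stretching both carbon-sulfur bonds partway. It judged this kind of extrusion to be slow. It expected the oxygen on C8 to lower the barrier slightly compared with the unsubstituted ring.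

For the lengths, the forecaster reasoned that the oxygen on C8 would weaken and lengthen C8-S3 through lone-pair donation into its antibonding orbital. It thought the trifluoromethyl group would mute that donation, so the effect should be moderate. C8-S3 should still stretch further than C1-S3 at the transition state. The forecaster judged that both bonds would be stretched only partway at that point. It also expected the diene to be not yet planar there. It concluded that the transition state should sit in the middle of the path.

Now the calculation, with one note to self on energies: unless something else is named, an energy here is a free energy (harmonic, 1 M) at ωB97M-V/def2-TZVP on geometries from B3LYP-D3(BJ)/def2-SVP in the gas phase, and a barrier is counted from the reactant at its lowest located minimum. The extrusion comes with a barrier of 28.5 kcal/mol in free energy (harmonic, 1 M) above the reactant at its lowest located minimum at ωB97M-V/def2-TZVP//B3LYP-D3(BJ)/def2-SVP in the gas phase. The blind forecast of 32.0 kcal/mol for the barrier in free energy (harmonic, 1 M) above the reactant at its lowest located minimum at ωB97M-V/def2-TZVP//B3LYP-D3(BJ)/def2-SVP in the gas phase lies 3.5 kcal/mol over the calculated value. The step as a whole has a reaction energy in free energy (harmonic, 1 M) between the separate, relaxed molecules of the two sides at ωB97M-V/def2-TZVP//B3LYP-D3(BJ)/def2-SVP in the gas phase that comes to -4.1 kcal/mol.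

Next, the two bonds that break. The path runs from C1-S3 at 1.84 Å at the reactant end of the path to C1-S3 at 2.15 Å at the transition state. The forecast of 2.25 Å for C1-S3 is 0.10 Å longer than the calculated value and counts as a hit. The second carbon-sulfur bond runs from C8-S3 at 1.88 Å at the reactant end of the path to C8-S3 at 2.44 Å at the transition state. The forecast of 2.50 Å for C8-S3 is 0.06 Å longer than the calculated value and counts as a hit. Side by side, C1-S3 at the transition state, 2.15 Å, is shorter than C8-S3, 2.44 Å.

For the rest of these notes, the bond orders are of Wiberg's kind, in the IAO basis and the charges are IAO charges, at B3LYP-D3(BJ)/def2-SVP. Now the charges around the breaking bonds. On sulfur the path runs from a charge of 1.89 e on S3 at the reactant end of the path to a charge of 1.53 e on S3 at the transition state. The carbon bearing the oxygen runs from a charge of -0.11 e on C8 at the reactant end of the path to a charge of 0.01 e on C8 at the transition state. The methylene carbon runs from a charge of -0.44 e on C1 at the reactant end of the path to a charge of -0.36 e on C1 at the transition state.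

Then the bonds themselves at the saddle of the path. The breaking pair shows C1-S3 with a bond order of 0.44 and C8-S3 with a bond order of 0.28. Among the ring carbons the calculation has C1-C9 with a bond order of 1.31, C5-C8 with a bond order of 1.34 and C9-C5 with a bond order of 1.52. Along the path the bonds change in one stage.

How far have the breaking bonds come? C1-S3 has covered 42% of the way to its product bond order at the transition state, and C8-S3 has covered 59% of the way to its product bond order. On average the two breaking bonds stand at 50% of their change in bond order. The blind forecast that the transition state would be central holds: this is a central transition state.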